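What has to happen to the three-membered ring of `C#C[C@@H:8]1[NH:7][CH2:9]1` for the open chain `[CH+]=C=[C-:8][NH:7][CH3:9]` to result?

The reactant is an aziridine ring made of C8, N7 and C9. C8 bears an ethynyl group and the hydrogen H8; C9 is a methylene carbon; N7 bears one hydrogen. In the product the ring is gone. N7 still holds both carbons, C9 has become a methyl carbon, and C8 is drawn with a formal negative charge next to a cumulated chain whose terminal carbon is drawn positive.

Which bonds change between the two drawings? C8-C9 breaks, and the ring opens with it. C8-H8 breaks. C9-H8 forms. The three reacting atoms C8, C9 and H8 make up a ring of three atoms at the saddle point, a hydrogen shift between two neighbouring carbons whose own bond is given up.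

Where does H8 sit between its two carbons at the saddle point, and how wide is the gap between them? The calculation gives C9-H8 at 1.26 Å and C8-H8 at 1.41 Å and C8-C9 at 1.91 Å at the transition state. For scale, the ring bond is found as C8-C9 measuring 1.50 Å in the reactant as the data set optimised it.

How far has each bond come? A convention is needed to answer: bond orders are Wiberg bond orders in the IAO basis and charges are IAO charges, at B3LYP-D3(BJ)/def2-SVP on the data set's geometries. For the two bonds to hydrogen, at the transition state, C8-H8 and C9-H8 are about equally far along. In shares, C8-H8 has made 60% of its change in bond order at the transition state, and C9-H8 has made 57% of its change in bond order. For the ring bond the calculation finds that C8-C9 has made 56% of its change in bond order.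

Does the saddle point look like one side or the other? By the calculation, the saddle point is central, and it gives a synchronicity of 0.98 at the transition state.

Does H8 carry charge while it is held between the two carbons? The calculation puts a charge of 0.16 e on H8 in the reactant as the data set optimised it, and then a charge of 0.21 e on H8 at the transition state.

How high is the barrier? On the energies: what follows is electronic energy at B97-D3/def2-mSVP in the gas phase wherever nothing else is named, with each barrier counted from the reactant as the data set optimised it. The energies at B97-D3/def2-mSVP are those of the data set of Grambow, Pattanaik and Green; the set checked that the motion of the imaginary mode fits the bonds that change and reports no path followed down from the saddle point; bond orders, charges and any energy named at B3LYP-D3(BJ)/def2-SVP are ours, on the data set's geometries. The calculation gives a barrier of 71.4 kcal/mol in electronic energy at B97-D3/def2-mSVP in the gas phase (above the reactant as the data set optimised it).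

How do the ring and the open chain compare in energy? The calculation gives a reaction energy of 12.5 kcal/mol in electronic energy at B97-D3/def2-mSVP in the gas phase (between the two sides as the data set optimised them).

And what does the way back cost? For the back reaction the calculation gives a reverse barrier of 58.9 kcal/mol in electronic energy at B97-D3/def2-mSVP in the gas phase (above the product as the data set optimised it).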